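Same in both reactions: the partner `O=CC(F)F`, the five-membered carbon ring with its two double bonds, and the new ring that has to close between them. The methoxycarbonyl reaction as drawn is `COC(=O)[C:6]1=[CH:3][CH:4]=[CH:7]C1.FC(F)[CH:1]=[O:2]>>COC(=O)[C@@:6]12C[C@@H:7]([CH:4]=[CH:3]1)[C@@H:1](C(F)F)[O:2]2`, and the methoxy reaction is `CO[C:6]1=[CH:3][CH:4]=[CH:7]C1.FC(F)[CH:1]=[O:2]>>CO[C@:6]12C[C@H:7]([CH:4]=[CH:3]1)[C@H:1](C(F)F)[O:2]2`. Reading the drawings: two bonds form, C7-C1 and C6-O2. C1-O2 drops to a single bond, C3-C6 and C7-C4 drop to single bonds, and C4-C3 rises to a double bond.

The one change is the group on C6, methoxycarbonyl in one reaction and methoxy in the other. C6 gains a bond to O2, and the varied group sits directly on that atom. Open questions for later me: how high is each barrier, and what does each transition state look like at the two new bonds?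

Ground rules for the energies: here the level is ωB97M-V/def2-TZVP//B3LYP-D3(BJ)/def2-SVP in the gas phase, energies are told in electronic energy and a barrier is measured from the separated molecules, save where something else is named. In the calculation, from the methoxy member to the methoxycarbonyl member the barrier in electronic energy above the separated molecules at ωB97M-V/def2-TZVP//B3LYP-D3(BJ)/def2-SVP in the gas phase goes up by 9.8 kcal/mol, from 6.1 kcal/mol to 15.9 kcal/mol.

Now the transition states. At the methoxy transition state the reacting atoms form a ring of six atoms, endo, and at the methoxycarbonyl transition state a ring of six atoms, endo, with the carbonyl group s-cis. Bookkeeping for the bonds: by bond order is meant the Wiberg bond order in the IAO basis, at B3LYP-D3(BJ)/def2-SVP.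

The varied group stands on C6. The bond to look at next is C6-O2. How far has it come in each member? The share of its change in bond order that C6-O2 has made at the transition state of the methoxycarbonyl member, 32%, is larger than that at the transition state of the methoxy member, 21%. The other new bond, C7-C1, joins the opposite end of the diene to the aldehyde carbon. How far has that one come? The share of its change in bond order that C7-C1 has made at the transition state of the methoxy member, 53%, and that at the transition state of the methoxycarbonyl member, 57%, are about the same. Inside each member, which of the two has come further? C7-C1 is further along than C6-O2 at the transition state of the methoxy member, and at the transition state of the methoxycarbonyl member, C7-C1 is further along than C6-O2.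

Both new bonds as a pair: the mean share of their change in bond order that the two forming bonds have made at the transition state of the methoxycarbonyl member, 44%, is larger than that at the transition state of the methoxy member, 37%. How evenly do the two change? The synchronicity at the transition state of the methoxy member, 0.58, is smaller than that at the transition state of the methoxycarbonyl member, 0.72. And where on the path does each transition state stand? The transition state of the methoxy member is early, and the transition state of the methoxycarbonyl member is central.

Where does each reaction end up? The reaction energy in electronic energy between the separate, relaxed molecules of the two sides at ωB97M-V/def2-TZVP//B3LYP-D3(BJ)/def2-SVP in the gas phase for the methoxy member, -21.2 kcal/mol, is lower than that for the methoxycarbonyl member, -13.6 kcal/mol. The geometry calculation has its own pair of barriers: the barrier in electronic energy above the separated molecules at B3LYP-D3(BJ)/def2-SVP in the gas phase for the methoxycarbonyl member, 12.0 kcal/mol, is higher than that for the methoxy member, 2.2 kcal/mol.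

Does the share of C6-O2 go along with the barrier in this pair?

In this pair the lower barrier in electronic energy above the separated molecules at ωB97M-V/def2-TZVP//B3LYP-D3(BJ)/def2-SVP in the gas phase goes with the smaller share of its change in bond order that C6-O2 has made at the transition state.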